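A forecaster handed this case could see the structures of both sides, the bonds that change, the level of theory and the medium. It could see no energy, no length, no bond order and no charge from the calculation. The step as drawn is `C[Si](C)(C)C[C:7](=[CH2:5])[CH2:4][O:1][S@:6](C)=O>>C[Si](C)(C)C[C:7]([CH2:5][S@@:6](C)(=O)=[O:1])=[CH2:4]`. As drawn, from left to right, this step is a [2,3] rearrangement of an allyl sulfinate to an allyl sulfone.

The structures show that C4-O1 breaks and C5-S6 forms. C5-C7 drops to a single bond while C7-C4 rises to a double bond, and O1-S6 rises to a double bond in the sulfone. C7, the middle carbon of the allyl unit, carries the trimethylsilylmethyl group, and S6 keeps its methyl group on both sides. The reacting atoms O1, S6, C5, C7 and C4 form a ring of five atoms at the transition state.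

From these structures the forecaster reasoned that the sulfur lone pair would push toward C5 in one cyclic motion. It reasoned that the sulfone should be strongly favoured, because a second strong sulfur-oxygen double bond and a carbon-sulfur bond would replace a sulfur-oxygen single bond and a carbon-oxygen bond. That gain should place the transition state early on the path. The forecaster expected C4-O1 to be stretched only modestly at that point, and it expected C5-S6 to be still long. The forecaster thought the transition state would carry some allyl-cation and sulfinate-anion character. It supposed that the silicon-bearing group on C7 should stabilise that charge and should lower the barrier, but the premise is probably mistaken, since an allyl cation carries its charge mainly on the end carbons and gains little from a group on the middle one. The forecaster argued that the gas phase would do little to stabilise the charge separation, so the barrier should not be very low. The cyclic path should still keep the rearrangement within thermal reach.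

The calculation locates a transition state with a single imaginary frequency of 300i cm-1. The path runs in one stage. Along the breaking bond, the path starts with C4-O1 at 1.44 Å at the reactant end of the path and reaches C4-O1 at 2.16 Å at the transition state. The forecast of 2.05 Å for C4-O1 came out 0.11 Å too short, which counts as a hit. On the forming side, the path ends with C5-S6 at 1.85 Å at the product end of the path, and the saddle region has C5-S6 at 2.55 Å at the transition state. The forecast of 2.50 Å for C5-S6 came out 0.05 Å too short, which counts as a hit.

Lengths give one view of this structure, and bond orders give another. The bond orders are of Wiberg's kind, in the IAO basis and the charges are IAO charges, at B3LYP-D3(BJ)/def2-SVP. The optimised structure has a C4-O1 bond order of 0.30 at the transition state beside a C5-S6 bond order of 0.22. Elsewhere in the ring it has a C7-C4 bond order of 1.42, a C5-C7 bond order of 1.46 and an O1-S6 bond order of 1.01. C4-O1 has made 68% of its change in bond order, while C5-S6 has made 29% of its change in bond order. On average the two forming and breaking bonds stand at 48% of their change in bond order. The blind forecast that the transition state would be early does not hold: the transition state is central.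

The motion across the saddle point adds a further view. Of the stretching of the two forming and breaking bonds in the imaginary mode, C4-O1 makes up 82%, and of the stretching of the two forming and breaking bonds in the imaginary mode, C5-S6 makes up 18%. Along the path C4-O1 changes before C5-S6.

The charges come next, atom by atom. At the oxygen the path starts with -0.57 e on O1 at the reactant end of the path and reaches -0.77 e on O1 at the transition state. At the sulfur it starts with 1.24 e on S6 at the reactant end of the path and reaches 1.44 e on S6 at the transition state. The two allyl termini complete the account. One starts with -0.06 e on C4 at the reactant end of the path and reaches -0.13 e on C4 at the transition state, and the other starts with -0.31 e on C5 at the reactant end of the path and reaches -0.26 e on C5 at the transition state.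

The energies remain. Energies are given in electronic energy at ωB97X-D/def2-TZVP//B3LYP-D3(BJ)/def2-SVP in the gas phase, unless something else is named, and a barrier is counted from the reactant at its lowest located minimum. The step from sulfinate to sulfone carries a reaction energy in electronic energy between the separate, relaxed molecules of the two sides at ωB97X-D/def2-TZVP//B3LYP-D3(BJ)/def2-SVP in the gas phase that comes to -15.6 kcal/mol. The climb to the transition state comes out as a 34.8 kcal/mol barrier in electronic energy above the reactant at its lowest located minimum at ωB97X-D/def2-TZVP//B3LYP-D3(BJ)/def2-SVP in the gas phase. The blind forecast of 25.0 kcal/mol for the barrier in electronic energy above the reactant at its lowest located minimum at ωB97X-D/def2-TZVP//B3LYP-D3(BJ)/def2-SVP in the gas phase came out 9.8 kcal/mol too low.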